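The enol `C[C:7](C)=[CH:1]O` carries two methyl groups on C7 and a hydroxyl group on C1. The second molecule, `[H]/[N:4]=[CH:3]\N`, has an amino group on C3, and its N4 bears one hydrogen. With labels on the reacting atoms the step is `C[C:7](C)=[CH:1]O.[H]/[N:4]=[CH:3]\N>>C[C:7]1(C)[C@@H:1](O)[NH:4][C@H:3]1N`.

Which bonds must change? C7-C3 forms and C1-N4 forms. The double bond C7-C1 drops to a single bond. The double bond C3-N4 drops to a single bond. The product `C[C:7]1(C)[C@H:3](N)[NH:4][C@@H:1]1O` is a ring of four atoms, three carbons and one nitrogen. In it the hydroxyl group still sits on C1, the amino group on C3 and both methyl groups on C7.

What would one expect from these structures alone? The forecaster reasoned that the hydroxyl oxygen pushes electron density toward C7. It thought that C3 would be the electrophilic end of its double bond, though weakened by the amino group. The forecaster concluded that C7-C3 would change before C1-N4. Positive charge was expected to build on C1 and negative charge on N4, and the nitrogen would then close the ring in a second phase. The path should therefore run in two stages through a single transition state. The forecaster argued that the barrier should suffer from a poor electrophile, from the closure of a four-membered ring and from the lack of solvent around separated charge. The forecaster judged that the transition state would be late, since much bond formation at C7-C3 should be needed.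

Now the path itself, from the reactant end. A word on conventions: what follows is electronic energy at B3LYP-D3(BJ)/def2-SVP in the gas phase wherever nothing else is named, with each barrier counted from the complex of the two partners; the charges are IAO charges and the bond orders are of Wiberg's kind, in the IAO basis.

Where do the two pairs of atoms stand near the start of the stretch? In the calculation, 6% into the stretch of the path in which the bonds change, the electronic energy at B3LYP-D3(BJ)/def2-SVP in the gas phase stands at 45.6 kcal/mol above the complex of the two partners; C7-C3 is 2.34 Å long (bond order 0.05), C1-N4 is 2.21 Å long (0.08).

Where on this stretch is the top? The calculation finds that the transition state lies at 34% of the stretch of the path in which the bonds change. On its position, the blind forecast that the transition state would be late does not hold: judged by how far the bond changes have come, the transition state is early.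

How high is that top? The optimised saddle point gives a 64.9 kcal/mol barrier in electronic energy above the complex of the two partners at B3LYP-D3(BJ)/def2-SVP in the gas phase. A single-point energy on the same geometry yields a 64.9 kcal/mol barrier in electronic energy above the complex of the two partners at ωB97M-V/def2-TZVP//B3LYP-D3(BJ)/def2-SVP in the gas phase. The blind forecast of 35.0 kcal/mol for the barrier in electronic energy above the complex of the two partners at B3LYP-D3(BJ)/def2-SVP in the gas phase was 29.9 kcal/mol too low.

Next to look at is the pace of each new bond. Computed along the path, C7-C3 reaches half of its change at 40% of the stretch of the path in which the bonds change, and C1-N4 reaches half of its change at 39% of that stretch. The sequence: the blind forecast that C7-C3 would change before C1-N4 along the path does not hold: along the path C1-N4 and C7-C3 change together.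

How do the two contacts look beyond the top, toward the product end? There, 76% into the stretch of the path in which the bonds change, the electronic energy at B3LYP-D3(BJ)/def2-SVP in the gas phase stands at 33.5 kcal/mol above the complex of the two partners; C7-C3 is 1.84 Å long (bond order 0.79), C1-N4 is 1.69 Å long (0.86).

What remains is the shape of the whole path, and here the blind forecast that the path would run in two stages does not hold: the path runs in one stage.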